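Problem. Dihydrogen adds to the formyl carbon-oxygen double bond of a formate ester: `CC(O[CH:7]=[O:4])C(N)=O.[H][H]>>CC(O[CH2:7][OH:4])C(N)=O`. How high is the barrier, and how long are C7-Ha, O4-Hb and Hb-Ha at the transition state? The convention for the answer is this: unless something else is named, an energy here is an electronic energy at B3LYP-D3/TZVP in the gas phase, and a barrier is counted from the separate reactants, each as the data set optimised it on its own. The saddle point and the energies, at B3LYP-D3/TZVP, come from the RGD1 data set, which assigned the saddle point to this reaction with a trained classifier and reports no path followed from it at a DFT level; ours, on the data set's geometries, are the bond orders and charges, at B3LYP-D3(BJ)/def2-SVP.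

Solution. Read the structures side by side. The reactant `CC(O[CH:7]=[O:4])C(N)=O` carries a formyl group on an ester oxygen; the carbon bearing that oxygen also holds a methyl group and a primary amide group. The partner is `[H][H]`. In the product `CC(O[CH2:7][OH:4])C(N)=O` the formyl carbon C7 has a second hydrogen and the former carbonyl oxygen O4 is a hydroxyl oxygen. Three bonds are therefore made or unmade. C7-Ha forms, O4-Hb forms, and Hb-Ha breaks. C7-O4 drops to a single bond. The four reacting atoms C7, O4, Hb and Ha make up a ring of four atoms at the saddle point, and the amide and methyl groups take no part in it.

What kind of transition state should this be, and what would it cost? The forecaster reasoned that a four-membered arrangement is poorly aligned, because the hydrogen molecule would have to meet the double bond side-on while its own bond stretches. It expected the hydrogen molecule to be strongly polarised, with Ha hydridic toward the carbon and Hb protonic toward the oxygen. The forecaster argued that donation from the alkoxy oxygen should make C7 less electrophilic than an aldehyde carbon, which would raise the barrier slightly. The forecaster judged that the remote amide group would exert only a weak inductive pull against that donation. The forecaster concluded that the barrier should be the one typical of uncatalysed hydrogen addition to an ester carbonyl.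

For this case the calculation gives a barrier of 70.4 kcal/mol in electronic energy at B3LYP-D3/TZVP in the gas phase (above the separate reactants, each as the data set optimised it on its own). On the height: the blind forecast of 75.0 kcal/mol for the barrier in electronic energy at B3LYP-D3/TZVP in the gas phase (above the separate reactants, each as the data set optimised it on its own) came out 4.6 kcal/mol too high. For the two sides the calculation gives a reaction energy of -8.3 kcal/mol in electronic energy at B3LYP-D3/TZVP in the gas phase (between the molecules of the two sides, each as the data set optimised it on its own). For the back reaction it gives a reverse barrier in electronic energy at B3LYP-D3/TZVP in the gas phase (above the product as the data set optimised it on its own) that comes to 78.6 kcal/mol.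

Next the geometry. The forecaster expected the carbon-hydrogen bond to be advanced but still long. It thought that the proton transfer to oxygen would be somewhat less advanced than the hydride delivery to carbon.

The calculated saddle point has lengths of 1.54 Å for C7-Ha and 1.30 Å for O4-Hb and 1.04 Å for Hb-Ha at the transition state. On the bond to carbon: the forecast of 1.45 Å for C7-Ha came out 0.09 Å too short, which counts as a hit. On the bond to oxygen: the forecast of 1.35 Å for O4-Hb came out 0.05 Å too long, which counts as a hit.

How far has each bond changed in this one picture, and is the hydrogen molecule polarised there? A word on the quantities used: the charges are IAO charges and the bond orders are of Wiberg's kind, in the IAO basis, at B3LYP-D3(BJ)/def2-SVP on the data set's geometries. The breaking bond appears as Hb-Ha with a bond order of 0.30 at the transition state, and Hb-Ha has made 70% of its change in bond order. For the two forming bonds, C7-Ha has made 40% of its change in bond order, and O4-Hb has made 34% of its change in bond order. The carbonyl bond appears as C7-O4 with a bond order of 1.13. Over the three bonds, on average the three forming and breaking bonds stand at 48% of their change in bond order, and the saddle point is central. The two hydrogens appear as Ha with a charge of -0.13 e at the transition state and Hb with a charge of 0.31 e. Their heavy-atom partners appear as C7 with a charge of 0.37 e and O4 with a charge of -0.64 e.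

Answer: a barrier of 70.4 kcal/mol in electronic energy at B3LYP-D3/TZVP in the gas phase (above the separate reactants, each as the data set optimised it on its own); C7-Ha at 1.54 Å and O4-Hb at 1.30 Å and Hb-Ha at 1.04 Å at the transition state.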